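Reading `C[C@@H:3](C(F)(F)F)[CH2:5][N+:6](C)(C)[O-:9]>>C[C:3](C(F)(F)F)=[CH2:5].C[N:6](C)[OH:9]` for the groups: C3 carries H3, a methyl group and a trifluoromethyl group, and it is bonded to the methylene carbon C5. With four different substituents, C3 is a stereocentre in the reactant. C5 is bonded to N6, which bears two methyl groups and O9. N6 has a formal plus charge and O9 a formal minus charge. The reactant `C[C@H:3]([CH2:5][N+:6](C)(C)[O-:9])C(F)(F)F` is an amine oxide. The step drawn here, read from left to right, is a Cope elimination. One molecule gives two here. H3 passes from C3 to O9: the H3-C3 bond breaks and the H3-O9 bond forms. The C5-N6 bond breaks in the same step, and C3-C5 rises to a double bond. The alkene `[CH2:5]=[C:3](C)C(F)(F)F` has that double bond between C3 and its methylene end C5, with the methyl and trifluoromethyl groups on C3. The other product, `C[N:6](C)[OH:9]`, is a neutral hydroxylamine: N6 bears its two methyl groups and O9, and O9 bears the former H3. No structure was relaxed in a solvent model: each such model acts on the gas-phase geometries as they are; every barrier is taken from the reactant at its lowest located minimum; one level serves throughout, B3LYP-D3(BJ)/def2-SVP, and the energies are electronic. This step's barrier stands at 19.5 kcal/mol in a conductor-like polarizable continuum model of acetonitrile and at 18.3 kcal/mol in the SMD (solvation model based on density) continuum model of acetonitrile; the shift with the change of model is -1.2 kcal/mol. Across the 64 steps counted in this class, a median shift of -1.2 kcal/mol is found, and a span of -1.6 kcal/mol to -0.8 kcal/mol for eight of ten; this step belongs to those counted and lies within that span. For a further step that belongs to this class, take 1.2 kcal/mol off its barrier in the conductor-like model of acetonitrile to estimate the one in the SMD model of acetonitrile; that estimate has a margin of 0.4 kcal/mol, the span's greatest distance from the median; that margin is on the change of model alone. Put to this step, the rule gives 19.5 kcal/mol less 1.2 kcal/mol, or 18.3 kcal/mol: to the tenth the barrier computed in the SMD model of acetonitrile; with nothing taken off the gap would be 1.2 kcal/mol. On the same geometries the more reliable ωB97M-V/def2-TZVP puts this step's gas-phase barrier 7.7 kcal/mol higher than B3LYP-D3(BJ)/def2-SVP does.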